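Here are the bonds that form and break, all in the drawing: `[CoH:4]<-1(<-[C-]#[O+])(<-[C-:1]#[O+])(<-[CH2:3]=[CH:6]1c1ccc(N)cc1C(=O)N[C@@H](c1cccc2ccccc21)C)<-[P:2](C)(C)C>>[Co:4]([CH2:3][CH2:6]c1c(cc(N)cc1)C(N[C@@H](c1cccc2ccccc12)C)=O)(<-[C-:1]#[O+])(<-[C-]#[O+])<-[P:2](C)(C)C`

C6-H4 forms while Co4-H4 and Co4-C6 turn into an agostic contact. The step is a hydride shift from cobalt to the inner carbon of a bound alkene.

Now read the metal and what sits on it. At the start Co4 bears trimethylphosphine and two carbon monoxide ligands. Cobalt also carries H4 and holds the alkene C3-C6 side-on. C3 is the end carbon of that alkene, and C6 is the inner carbon, which carries an aryl ring. That ring has an amide ortho to C6 and an amino group para to it, and the amide ends in a naphthylethyl group with a set stereocentre. Those groups ride along, while H4 and the alkene do the moving.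

The neural network potential OrbMol v2 provided both geometries and energies; OrbMol v2 imitates ωB97M-V/def2-TZVPD, and a small network trained at this level on like steps corrected both geometries and energies.

The drawing leaves some things open. How does the alkene sit against the hydride before anything moves? The alkene starts lined up with the bond from Co4 to H4. Does the phosphine keep its place on the metal during the shift? At the start P2 stands opposite H4 on Co4, and at the end it still stands opposite H4. Does cobalt really let go of H4 and C6 at the end, as the drawing suggests? The drawing omits it, but at the end H4 and C6 are still held by Co4, an agostic contact.

Now the shape at the three points. How far does the hydrogen travel between metal and carbon? Co4-H4 is 1.48 Å in the reactant form, 1.50 Å at the saddle point and 1.61 Å in the product form. C6-H4 is 1.57 Å at the transition state and 1.25 Å in the product form. Does the metal stay on C6 along the way? Co4-C6 goes from 2.22 Å in the reactant form to 2.14 Å at the transition state and to 2.15 Å in the product form. What happens to the alkene as it takes the hydrogen? C6-C3 is 1.37 Å in the reactant form, 1.41 Å at the saddle and 1.47 Å in the product form. Does its end carbon tighten onto cobalt? At the transition state Co4-C3 is 2.06 Å, in the product form 1.97 Å. And the spectator ligands, do they feel the change? Co4-P2 is 2.18 Å in the reactant form, 2.15 Å in the transition structure and 2.13 Å in the product form. In the reactant form Co4-C1 is 1.75 Å, at the transition state 1.78 Å, in the product form 1.81 Å.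

Then the energies. Barriers are counted from the starting form, in gas-phase electronic energy. The shift faces a 4.2 kcal/mol barrier. The path began from a single starting conformer. The second minimum sits 2.5 kcal/mol above the first. The profile also gives 1.7 kcal/mol for the reverse step.

Keep these points beside the energies in your file. In one direction, forward or back, the barrier is near the error of the method. Electronic energies contain no zero-point energy, and a hydrogen moves in this step. All three points were treated with paired spins, as a singlet. Forms with the ligands rearranged were not computed. No other reactive group of the molecule was examined. The calculation did not choose which carbon ends on cobalt; the drawing set it.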